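Bonds to track in `FC(F)(F)[C:4]1=[CH:3][CH2:9][N:2]=[N:7][C@@H:1]1c1ccccc1>>FC(F)(F)/[C:4]([CH:3]=[CH2:9])=[CH:1]/c1ccccc1.[N:2]#[N:7]`: C9-N2 and C1-N7 break, and no new bond joins atoms that were apart in the reactant. The step drawn here, read from left to right, is a retro-Diels-Alder loss of dinitrogen from a 3,6-dihydropyridazine to a diene.

Reactant, `FC(F)(F)[C:4]1=[CH:3][CH2:9][N:2]=[N:7][C@@H:1]1c1ccccc1`: a ring of six atoms, read round as C4, C3, C9, N2, N7, C1. The ring holds two double bonds as drawn, C3-C4 between two carbons and N7-N2 between the two nitrogens. The remaining ring bonds are single: C9-C3, C9-N2, C1-N7 and C4-C1. Each nitrogen has one ring carbon as its neighbour, N2 has C9 and N7 has C1, and those two carbon-nitrogen bonds are the ones to cut.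

Now the groups at the reacting atoms. C9 is a ring methylene and carries two hydrogens and nothing else. C1 carries one hydrogen and a phenyl group, and it is a stereocentre as drawn. C4, the ring neighbour of C1, carries the trifluoromethyl group. C3, the ring neighbour of C9, carries one hydrogen. The two ends of the breaking pair therefore differ as drawn: a phenyl-bearing carbon on the N7 side, a bare methylene on the N2 side, with the trifluoromethyl group one atom along from C1.

Products: the open-chain diene `[CH2:9]=[CH:3]/[C:4](=[CH:1]\c1ccccc1)C(F)(F)F` and dinitrogen, `[N:2]#[N:7]`. Reading the bonds across the arrow, N7-N2 rises to a triple bond and the two nitrogens leave as one molecule. C9-C3 rises to a double bond, and C9 is now a methylene end of the diene. C4-C1 rises to a double bond too, and C1 is now an alkene carbon with the same hydrogen and phenyl group it had in the ring. C3-C4 drops to a single bond and becomes the link between the two alkene units. The chain reads C9, C3, C4, C1, with the trifluoromethyl group on the inner carbon C4 and the phenyl group on the terminal carbon C1.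

Note for later: the carbon skeleton stays intact from ring to chain, and the atoms that leave are N2 and N7.

At B3LYP-D3(BJ)/def2-SVP in the gas phase: electronic energies, counted from the minimum at the reactant end of the path; a bond's progress is the share made of its change in Wiberg bond order between the path's two ends. This step's barrier is 9.4 kcal/mol and its reaction energy -32.2 kcal/mol. The saddle point in numbers: C9-N2 1.76 Å (bond order 0.63) and C1-N7 1.94 Å (bond order 0.50). 40%: so far, on the mean, the two breaking bonds have come at the saddle point; over 337 steps of the class, computed alike, the median is 39%, and the middle eight tenths run from 35% to 41%: this step lies at the upper edge of that span, within a point of its end. Up to a reaction energy of -31.5 kcal/mol, their median, these steps make up the more downhill half, with saddle points at a median of 38%; the other half at 39%: within a point of each other: in this class the two halves do not part; this step is of the more downhill half. Its class beside two others computed alike, in the order of their median reaction energies; each gives that median and the median of how far the bonds have come at the saddle points: a 1,3-dipolar cycloaddition of an azomethine imine to an alkene, 126 steps: -37.4 kcal/mol, 31%; this step's class, 337 steps: -31.5 kcal/mol, 39%; a 1,5-shift of an acyl group from oxygen to nitrogen, 35 steps: -6.4 kcal/mol, 37%. A next step of this step's class has 4 points to allow for around the class's median: eight of ten or more of its steps keep within that.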